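On the board we have `[N-:3]=[N+:9]=[O:2].C[C:5](C1CC1)=[CH2:7]>>C[C@@:5]1(C2CC2)[N:3]=[N:9][O:2][CH2:7]1`. The forecaster reasoned at once that nitrous oxide would be a sluggish dipole. As drawn, from left to right, this step is a 1,3-dipolar cycloaddition of nitrous oxide to an alkene. Partner A is `[N-:3]=[N+:9]=[O:2]`, which bears O2, N3 and N9, and partner B is `[CH2:7]=[C:5](C)C1CC1`, which bears C5 and C7.

Let us read the drawing slowly. N3 carries the formal negative charge and N9 the formal positive charge. The two ends of partner A are N3 and O2, and the two carbons of the double bond in partner B are C5 and C7. C5 bears a methyl group and a cyclopropyl group, and C7 is the methylene end. Two bonds form, O2-C7 and N3-C5. C7-C5 drops to a single bond, and O2-N9 drops to a single bond as well. Going round the ring of the product, we pass C5, N3, N9, O2 and C7, five atoms in all.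

Now we follow the forecaster's thinking, one item at a time. The forecaster reasoned that the linear dipole would be content as it stands and that bending it would cost energy. It reasoned that the frontier orbitals of the dipole would be poorly matched with those of an ordinary alkene. Bringing two small molecules together should add a further entropic penalty to the free energy. The methyl and cyclopropyl groups on C5 should help somewhat by raising the occupied frontier orbital of the alkene. The forecaster concluded that the costs would outweigh this help.

For the forming bonds the forecaster pictured an uneven approach. It reasoned that C5 would stabilise a building positive charge and would lag in bond formation. That partial cationic character should spread into the cyclopropyl group. The open methylene carbon C7 should lead, with the oxygen arriving there. The groups on C5 should also keep the nitrogen from coming close. The forecaster expected the oxygen-carbon forming bond to be clearly shorter than the nitrogen-carbon forming bond. It reasoned that both forming bonds would still be extended and the dipole only partly bent at the saddle point. The forecaster concluded that the transition state would be central.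

With that written on the left of the board, we take up the calculation on the right. Energies are given in free energy (low modes after Grimme, 1 atm) at ωB97M-V/def2-TZVP//B3LYP-D3(BJ)/def2-SVP in the gas phase and a barrier is counted from the separated molecules, unless something else is named.

We start with the height of the climb. The calculation gives a 42.1 kcal/mol barrier in free energy (low modes after Grimme, 1 atm) above the separated molecules at ωB97M-V/def2-TZVP//B3LYP-D3(BJ)/def2-SVP in the gas phase. The blind forecast of 37.0 kcal/mol for the barrier in free energy (low modes after Grimme, 1 atm) above the separated molecules at ωB97M-V/def2-TZVP//B3LYP-D3(BJ)/def2-SVP in the gas phase came out 5.1 kcal/mol too low. Setting the two sides of the step against each other yields a reaction energy of 2.1 kcal/mol in free energy (low modes after Grimme, 1 atm) between the separate, relaxed molecules of the two sides at ωB97M-V/def2-TZVP//B3LYP-D3(BJ)/def2-SVP in the gas phase.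

Let us look next at the frontier levels of the separate molecules. For nitrous oxide we write down the HOMO of partner A at -9.4 eV at B3LYP-D3(BJ)/def2-SVP and the LUMO of partner A at -0.5 eV at B3LYP-D3(BJ)/def2-SVP. For the alkene we write down the HOMO of partner B at -6.6 eV at B3LYP-D3(BJ)/def2-SVP and the LUMO of partner B at 0.4 eV at B3LYP-D3(BJ)/def2-SVP. The gap from the HOMO of partner A to the LUMO of partner B at B3LYP-D3(BJ)/def2-SVP, 9.8 eV, is larger than the gap from the HOMO of partner B to the LUMO of partner A at B3LYP-D3(BJ)/def2-SVP, 6.1 eV.

Now we draw the saddle point itself, beginning at the oxygen end. The optimised structure has an O2-C7 distance of 2.05 Å at the transition state. The forecast of 2.05 Å for O2-C7 came out exactly right, which counts as a hit. Moving across to the nitrogen end, we find an N3-C5 distance of 2.04 Å. The forecast of 2.30 Å for N3-C5 came out 0.26 Å too long. As a yardstick we add an O2-C7 distance of 1.43 Å at the product end of the path and an N3-C5 distance of 1.50 Å.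

What remains is the question of how far the bonds have come. By bond order is meant the Wiberg bond order in the IAO basis, by charge the IAO charge, at B3LYP-D3(BJ)/def2-SVP. Charge passes between the two partners as well: partner B has given up 0.18 e of charge at the transition state. For the forming pair we note a bond order of 0.36 for O2-C7 at the transition state and a bond order of 0.41 for N3-C5. The bond order of O2-C7 at the transition state, 0.36, and that of N3-C5, 0.41, are about the same. O2-C7 stands at 38% of its change in bond order at the transition state, and N3-C5 stands at 44% of its change in bond order. By this measure, the forecaster's guess that C7 would lead and C5 would lag does not hold. On average the two forming bonds stand at 41% of their change in bond order. Among the bonds that partners A and B bring with them, we read a bond order of 1.44 for C7-C5, a bond order of 1.38 for O2-N9 and a bond order of 2.09 for N3-N9. One figure for the forming pair is a synchronicity of 0.94 at the transition state. Along the path the bonds change in one stage. The blind forecast that the transition state would be central holds: this is a central transition state.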